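Bonds to make and bonds to break: you start there, and you read them from the step as drawn: `C=[C:1]1NC(=O)[CH:9]1/[N:2]=[N:6]/C>>C=[C:1]1NC(=O)[CH:9]=[N:2][N:6]1C`. Its class: steps of two public data sets, computed anew, in which bonds between the same elements form, break and change their order in the same pattern. Which bond has to be made? N6-C1 forms, between the nitrogen bearing the methyl group and the ring carbon C1. Which has to be broken? C1-C9 breaks, and that bond is a side of the ring you meet in the reactant. Now turn to the pair of nitrogens. N6-N2 drops to a single bond. C9-N2 rises to a double bond.

What is the reactant? Walk around its ring: C1, a nitrogen bearing a hydrogen, a carbonyl carbon, then C9, and back to C1. That makes four atoms, a four-membered lactam. What sits on C1? Outside the ring it carries a methylene group, joined by a double bond, and its ring neighbours are that nitrogen and C9. C9 bears one hydrogen, the carbonyl carbon and the azo chain. That chain runs from C9 to N2, from N2 by a double bond to N6, and it ends in the methyl group on N6. Neither N2 nor N6 bears a hydrogen. No atom on either side carries a formal charge, and nothing enters or leaves: the step turns one molecule into an isomer. At the saddle point the reacting atoms C1, C9, N2 and N6 form a ring of four atoms.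

What is new in the product? A six-membered ring, which now holds both nitrogens of the azo chain. C1 keeps its methylene group and bears N6 where it bore C9. C9 keeps its hydrogen and its carbonyl carbon and now stands doubly bonded to N2. N6 bears the methyl group, N2 and C1.

The geometries come from B3LYP-D3(BJ)/def2-SVP; the barriers, electronic energies in the gas phase, count from the minimum at the reactant end of the path. This step's barrier reads 51.6 kcal/mol at B3LYP/def2-SVP and 50.5 kcal/mol at B3LYP-D3(BJ)/def2-SVP, a move by -1.1 kcal/mol. Among the 30 steps of its class computed alike the median move is -0.5 kcal/mol; between -1.1 kcal/mol and +0.3 kcal/mol lie eight of ten: this step lies at the lower edge of that span. The class's median move, -0.5 kcal/mol, is small: what counts on a next step of this class computed alike is the allowance: the barrier at B3LYP/def2-SVP with the median added came within 0.8 kcal/mol of the barrier at B3LYP-D3(BJ)/def2-SVP in eight of ten or more of these steps. For this step too the sum came within the allowance: 51.1 kcal/mol, 0.6 kcal/mol from its barrier at B3LYP-D3(BJ)/def2-SVP; taken as it is, the barrier at B3LYP/def2-SVP misses that at B3LYP-D3(BJ)/def2-SVP by 1.1 kcal/mol; this step is itself among the 30 steps counted.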